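How much does the barrier of this step change from one level of theory to another?

Let's start with what sits on the reacting atoms in the step as drawn, `CS[C:1](=[S:9])[O:8][CH2:2]/[CH:3]=[CH:6]/C1CCCC1>>CS[C:1]([S:9][C@@H:6](C1CCCC1)[CH:3]=[CH2:2])=[O:8]`. On the left, C1 carries a methylthio group, a double bond to S9 and a single bond to O8. O8 is joined to C2, a methylene carbon, and C2 is joined to C3. C3 has a double bond to C6, and C6 carries the cyclopentyl ring, which has five carbons as drawn. On the right, S9 sits on C6, C1 has a double bond to O8, and C2 is the methylene end of a new vinyl group on C6.

Reading across the arrow, S9-C6 forms and O8-C2 breaks. C1-O8 rises to a double bond and S9-C1 drops to a single bond. Along the chain, C2-C3 rises to a double bond and C3-C6 drops to a single bond.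

As drawn, from left to right, this step is a [3,3] rearrangement of an O-allylic thiono compound to the S-allylic thiolo compound, drawn as one step.

The saddle point and the minima on both sides were optimised at B3LYP-D3(BJ)/def2-SVP. At that saddle point the reacting atoms form a ring of six atoms, in a chair. The two other levels, B3LYP/def2-SVP and ωB97M-V/def2-TZVP, are single points on those geometries.

That leaves three questions. How high is the barrier at each level? What is the reaction energy at each? How far does each single point stand from the geometry's own level?

One convention comes first: unless something else is named, an energy here is an electronic energy at B3LYP-D3(BJ)/def2-SVP in the gas phase and a barrier is counted from the reactant at its lowest located minimum.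

For the geometry's own level, the calculation gives a 21.4 kcal/mol barrier at B3LYP-D3(BJ)/def2-SVP in the gas phase, in electronic energy, above the reactant at its lowest located minimum. The first single point carries a 28.4 kcal/mol barrier at B3LYP/def2-SVP//B3LYP-D3(BJ)/def2-SVP in the gas phase, in electronic energy, above the reactant at its lowest located minimum. The second single point, on the same structures, carries a 27.5 kcal/mol barrier at ωB97M-V/def2-TZVP//B3LYP-D3(BJ)/def2-SVP in the gas phase, in electronic energy, above the reactant at its lowest located minimum.

Now the reaction energies, in the same order of levels. The geometry's own level gives a -13.1 kcal/mol reaction energy at B3LYP-D3(BJ)/def2-SVP in the gas phase, in electronic energy, between the reactant and the product, each at its lowest located minimum. The first single point comes with a -9.2 kcal/mol reaction energy at B3LYP/def2-SVP//B3LYP-D3(BJ)/def2-SVP in the gas phase, in electronic energy, between the reactant and the product, each at its lowest located minimum. The second comes with a -14.0 kcal/mol reaction energy at ωB97M-V/def2-TZVP//B3LYP-D3(BJ)/def2-SVP in the gas phase, in electronic energy, between the reactant and the product, each at its lowest located minimum.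

Now for the shifts, again level by level. What does the dispersion term do to the barrier? At B3LYP-D3(BJ)/def2-SVP, in electronic energy, the D3(BJ) dispersion term lowers the barrier, counted from the reactant at its lowest located minimum, by 7.0 kcal/mol. And how does the second single point stand against the geometry's own level? With B3LYP-D3(BJ)/def2-SVP as the reference, ωB97M-V/def2-TZVP//B3LYP-D3(BJ)/def2-SVP gives a barrier, counted from the reactant at its lowest located minimum, that is 6.1 kcal/mol higher, in electronic energy in the gas phase.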